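A: Take the ring of four reacting atoms at the saddle point of `C[C:9](=O)[C:6](C)(C)/[C:2](N)=[N:5]/O>>C[C:9](=O)[N:5](O)[C:2](N)=[C:6](C)C`: C9, C6, C2 and N5.

B: Walk me round the drawn reactant.

A: C9 is the carbonyl carbon of the acetyl group and is bonded to C6. C6 carries two methyl groups and is also bonded to C2. C2 bears the amino group and is double-bonded to N5, and N5 bears the hydroxyl group.

B: And the drawn product?

A: The acetyl group now stands on N5. C9-N5 forms and C6-C9 breaks. C6-C2 rises to a double bond, and C2-N5 drops to a single bond.

B: Where do the geometries come from?

A: The saddle point and the minima on both sides were optimised at B3LYP-D3(BJ)/def2-SVP. The energies at B3LYP/def2-SVP and ωB97M-V/def2-TZVP are single points on those geometries.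

B: That leaves three questions. How high is the barrier at each level? What separates the two ends of the path at each level? How far does each of the other two levels stand from the geometry's own?

A: Start with the convention. What follows is electronic energy at B3LYP-D3(BJ)/def2-SVP in the gas phase wherever nothing else is named, with each barrier counted from the minimum at the reactant end of the path.

B: Then the barrier for this four-atom passage?

A: The step has a barrier in electronic energy above the minimum at the reactant end of the path at B3LYP-D3(BJ)/def2-SVP in the gas phase that comes to 42.1 kcal/mol.

B: Now the next one.

A: This step shows a barrier in electronic energy above the minimum at the reactant end of the path at B3LYP/def2-SVP//B3LYP-D3(BJ)/def2-SVP in the gas phase that comes to 41.4 kcal/mol.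

B: And the remaining one?

A: The calculation arrives at a barrier in electronic energy above the minimum at the reactant end of the path at ωB97M-V/def2-TZVP//B3LYP-D3(BJ)/def2-SVP in the gas phase that comes to 46.7 kcal/mol.

B: Turn to the two ends of the path. What lies between them?

A: Between reactant and product stands a reaction energy in electronic energy between the minima at the two ends of the path at B3LYP-D3(BJ)/def2-SVP in the gas phase that comes to 1.6 kcal/mol.

B: The next entry?

A: The step comes with a reaction energy in electronic energy between the minima at the two ends of the path at B3LYP/def2-SVP//B3LYP-D3(BJ)/def2-SVP in the gas phase that comes to 0.7 kcal/mol.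

B: And the remaining entry?

A: For the same pair of structures there is a reaction energy in electronic energy between the minima at the two ends of the path at ωB97M-V/def2-TZVP//B3LYP-D3(BJ)/def2-SVP in the gas phase that comes to 5.5 kcal/mol.

B: Back to the barrier, then. What is the shift for each level, taken in the same order?

A: Set against B3LYP-D3(BJ)/def2-SVP, B3LYP/def2-SVP//B3LYP-D3(BJ)/def2-SVP moves the barrier, counted from the minimum at the reactant end of the path, by 0.7 kcal/mol, which counts as about the same, both in electronic energy in the gas phase.

B: And the other one?

A: Set against B3LYP-D3(BJ)/def2-SVP, ωB97M-V/def2-TZVP//B3LYP-D3(BJ)/def2-SVP raises the barrier, counted from the minimum at the reactant end of the path, by 4.6 kcal/mol, both in electronic energy in the gas phase.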